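Let us start with what hangs on the reacting atoms in `C1C[C:1](=[O+:4][O-:6])C1.CCC(=O)C[SH:5]>>CCC(=O)C[S:5][C:1]1([O:4][OH:6])CCC1`. Partner A is `[O-:6][O+:4]=[C:1]1CCC1`, which bears C1, O4 and O6, and partner B is `CCC(=O)C[SH:5]`, which bears S5 and H5. Partner A carries a ring of four carbons. C1 is a member of that ring and carries O4, which in turn carries O6; O4 bears the formal positive charge and O6 the formal negative one. In partner B, S5 bears H5 and a methylene group, and that methylene group leads to a carbonyl group with an ethyl group on its other side.

As drawn, from left to right, this step is an addition of the S-H bond of a single thiol molecule across a carbonyl oxide, computed in the gas phase.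

Now the bookkeeping on the board. C1-S5 forms, O6-H5 forms, and S5-H5 breaks, while C1-O4 drops to a single bond. So the sulfur ends up on the ring carbon and the hydrogen ends up on the terminal oxygen. What we cannot read off the drawing is plain enough: how long are these bonds at the saddle point, how far has each one come, and how do the two bonds at H5 relate to one another?

Let us fix our terms for that. Bond orders are Wiberg bond orders in the IAO basis and charges are IAO charges, at B3LYP-D3(BJ)/def2-SVP. The saddle point shows C1-S5 at 2.70 Å and O6-H5 at 1.49 Å and S5-H5 at 1.48 Å at the transition state, and the motion across it is a single imaginary frequency of 384i cm-1. Which bonds take part in that motion? O6-H5 makes up 70% of the stretching of the three forming and breaking bonds in the imaginary mode, S5-H5 makes up 23% of the stretching of the three forming and breaking bonds in the imaginary mode, and C1-S5 makes up 7% of the stretching of the three forming and breaking bonds in the imaginary mode.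

How far has each bond come? C1-S5 has made 21% of its change in bond order at the transition state, O6-H5 has made 23% of its change in bond order, and S5-H5 has made 22% of its change in bond order. On average the three forming and breaking bonds stand at 22% of their change in bond order, and the saddle point is early. What about the pair that shares H5? Along the path O6-H5 and S5-H5 change together, and at the transition state, O6-H5 and S5-H5 are about equally far along.

Which way round do the frontier orbitals pair up across the two partners? The gap from the HOMO of partner A to the LUMO of partner B at B3LYP-D3(BJ)/def2-SVP, 5.2 eV, is larger than the gap from the HOMO of partner B to the LUMO of partner A at B3LYP-D3(BJ)/def2-SVP, 4.6 eV.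

Now we can ask about heights. Unless something else is named, an energy here is an electronic energy at ωB97M-V/def2-TZVP on geometries from B3LYP-D3(BJ)/def2-SVP in the gas phase and a barrier is counted from the separated molecules. For this step the calculation gives a barrier of -9.2 kcal/mol above the separated molecules, in electronic energy at ωB97M-V/def2-TZVP//B3LYP-D3(BJ)/def2-SVP in the gas phase. The same saddle point stands at a barrier of 3.9 kcal/mol above the complex of the two partners, in electronic energy at ωB97M-V/def2-TZVP//B3LYP-D3(BJ)/def2-SVP in the gas phase.

Counted from the separated molecules this barrier is negative: the two first bind to a complex 13.1 kcal/mol below them, and the saddle point still lies below where they started.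

What does it cost to bend each partner into shape? The electronic distortion energy of partner A at B3LYP-D3(BJ)/def2-SVP in the gas phase, 7.4 kcal/mol, and that of partner B, 6.9 kcal/mol, are about the same. Against that cost stands an electronic interaction energy of -29.7 kcal/mol between the two distorted partners at the transition state at B3LYP-D3(BJ)/def2-SVP in the gas phase.

And where does the step end, once the product is relaxed? Our board closes with a reaction energy of -52.9 kcal/mol between the separate, relaxed molecules of the two sides, in electronic energy at ωB97M-V/def2-TZVP//B3LYP-D3(BJ)/def2-SVP in the gas phase.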